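`CC(=O)c1ccc([C:6]2=[CH:8][CH:7]=[CH:1][C@@H:9]2[SiH3:4])cc1`

Let us start with the ring on the board. It has five carbons, and C9 is its one saturated member, carrying the silyl group and a hydrogen. Right beside it stands C6, an alkene carbon that bears a phenyl ring with an acetyl group on it. The other ring carbons, C8, C7 and C1, each carry a hydrogen. We write out the whole change: `CC(=O)c1ccc([C:6]2=[CH:8][CH:7]=[CH:1][C@@H:9]2[SiH3:4])cc1>>CC(=O)c1ccc([C@@:6]2([SiH3:4])[CH:8]=[CH:7][CH:1]=[CH:9]2)cc1`.

Reading the two sides, Si4-C9 breaks and Si4-C6 forms. In the ring, C6-C8 drops to a single bond, C7-C1 drops to a single bond, C9-C1 rises to a double bond and C8-C7 rises to a double bond. The step drawn here, read from left to right, is a [1,5]-sigmatropic shift of a silyl group around a cyclopentadiene ring.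

What should this cost? The forecaster pictured one cyclic transition state with silicon bridging C9 and C6. The forecaster reasoned that low-lying empty orbitals and long, polarizable bonds should make silicon a mobile migrating group. It expected a barrier beneath that of the corresponding hydrogen shift. The forecaster argued that the aryl ketone on C6 should stabilize negative charge on the carbon framework and should not raise the barrier. For where the step leads, the forecaster expected an uphill reaction. It reasoned that the aryl ring would lose its conjugation with the diene once C6 became saturated. It expected a further cost from the aryl ring and the silyl group sharing one carbon.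

To put numbers on the board, we need a convention. Unless something else is named, an energy here is an electronic energy at ωB97M-V/def2-TZVP on geometries from B3LYP-D3(BJ)/def2-SVP in the gas phase, and a barrier is counted from the reactant at its lowest located minimum. The calculation arrives at a barrier of 14.5 kcal/mol in electronic energy above the reactant at its lowest located minimum at ωB97M-V/def2-TZVP//B3LYP-D3(BJ)/def2-SVP in the gas phase. The blind forecast of 15.0 kcal/mol for the barrier in electronic energy above the reactant at its lowest located minimum at ωB97M-V/def2-TZVP//B3LYP-D3(BJ)/def2-SVP in the gas phase was 0.5 kcal/mol too high, which counts as a hit.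

From where else can we count? A second starting point stands on our board, the end of the path itself. There we find a barrier of 14.5 kcal/mol in electronic energy above the minimum at the reactant end of the path at ωB97M-V/def2-TZVP//B3LYP-D3(BJ)/def2-SVP in the gas phase.

Now we keep the structures and change the method. On the geometries optimised at B3LYP-D3(BJ)/def2-SVP, the saddle point's and those of the minima on both sides, the barrier in electronic energy above the reactant at its lowest located minimum in the gas phase comes to 17.3 kcal/mol at B3LYP-D3(BJ)/def2-SVP, 17.5 kcal/mol at B3LYP-D3(BJ)/6-31G(d), 16.8 kcal/mol at B3LYP-D3(BJ)/def2-TZVP and 14.5 kcal/mol at ωB97M-V/def2-TZVP. We set the other levels, one at a time, against the one that made the geometries. Set against B3LYP-D3(BJ)/def2-SVP, B3LYP-D3(BJ)/6-31G(d)//B3LYP-D3(BJ)/def2-SVP moves the barrier, counted from the reactant at its lowest located minimum, by 0.2 kcal/mol, which counts as about the same, both in electronic energy in the gas phase. Set against B3LYP-D3(BJ)/def2-SVP, B3LYP-D3(BJ)/def2-TZVP//B3LYP-D3(BJ)/def2-SVP moves the barrier, counted from the reactant at its lowest located minimum, by 0.5 kcal/mol, which counts as about the same, both in electronic energy in the gas phase.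

Last we bring in the solvents, each through two continuum models. Going from the gas phase to a conductor-like polarizable continuum model of acetonitrile at B3LYP-D3(BJ)/def2-SVP, in electronic energy, moves the barrier, counted from the reactant at its lowest located minimum, by 0.1 kcal/mol, which counts as about the same, and going from the gas phase to the SMD (solvation model based on density) continuum model of acetonitrile at B3LYP-D3(BJ)/def2-SVP, in electronic energy, moves the barrier, counted from the reactant at its lowest located minimum, by 0.2 kcal/mol, which counts as about the same. In the same way, going from the gas phase to a conductor-like polarizable continuum model of toluene at B3LYP-D3(BJ)/def2-SVP, in electronic energy, moves the barrier, counted from the reactant at its lowest located minimum, by 0.1 kcal/mol, which counts as about the same, and going from the gas phase to the SMD (solvation model based on density) continuum model of toluene at B3LYP-D3(BJ)/def2-SVP, in electronic energy, moves the barrier, counted from the reactant at its lowest located minimum, by 0.2 kcal/mol, which counts as about the same.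

Where does the step lead? The path ends with a reaction energy in electronic energy between the minima at the two ends of the path at ωB97M-V/def2-TZVP//B3LYP-D3(BJ)/def2-SVP in the gas phase that comes to 5.4 kcal/mol. Our board also carries a reaction energy in electronic energy between the minima at the two ends of the path at B3LYP-D3(BJ)/def2-SVP in the gas phase that comes to 7.9 kcal/mol. Beside these stands a reaction energy in electronic energy between the separate, relaxed molecules of the two sides at ωB97M-V/def2-TZVP//B3LYP-D3(BJ)/def2-SVP in the gas phase that comes to 5.3 kcal/mol. The blind forecast of 4.0 kcal/mol for the reaction energy in electronic energy between the separate, relaxed molecules of the two sides at ωB97M-V/def2-TZVP//B3LYP-D3(BJ)/def2-SVP in the gas phase was 1.3 kcal/mol too low, which counts as a hit.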